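Read the first member as drawn: `C[C:8]1(C)[CH:5]=[C:9](c2ccc(Br)cc2)[CH:1]=[CH:7][S:3]1`. S3 is bonded to C7 and to C8, C8 carries two methyl groups, and C9, between C5 and C1, carries the 4-bromophenyl group. The drawn ring has six atoms. The step as drawn is `C[C:8]1(C)[CH:5]=[C:9](c2ccc(Br)cc2)[CH:1]=[CH:7][S:3]1>>C[C:8](C)=[CH:5]/[C:9](c1ccc(Br)cc1)=[CH:1]\[CH:7]=[S:3]`. S3-C8 breaks, and neither end of that bond bears the aryl group. S3-C7, C8-C5 and C9-C1 each rise to a double bond, while C5-C9 and C1-C7 each drop to a single bond. C5 links C9 to C8, so the group stands on an atom two bonds away from C8. The second member, `C[C:8]1(C)[CH:5]=[C:9](c2ccccc2Cl)[CH:1]=[CH:7][S:3]1`, differs in that one place: C9 bears a 2-chlorophenyl group.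

What can an aryl group at that distance do to a bond it does not touch? The forecaster reasoned that C8 would take on partial positive charge as the ring opens and that S3 would turn negative. It argued that an aryl ring on C9 could stabilise that charge through conjugation. The forecaster expected the para-substituted ring of the 4-bromophenyl member to lie close to coplanar with the carbon framework. The chlorine of the other member should push its ring out of plane and weaken that conjugation. The forecaster concluded that the 4-bromophenyl member would have the lower barrier. It reasoned that the remote position of the group would temper the gap.

Unless something else is named, an energy here is an electronic energy at ωB97M-V/def2-TZVP on geometries from B3LYP-D3(BJ)/def2-SVP in the gas phase, and a barrier is counted from the reactant at its lowest located minimum. The blind forecast that the 4-bromophenyl member would have the lower barrier does not hold: the barrier in electronic energy above the reactant at its lowest located minimum at ωB97M-V/def2-TZVP//B3LYP-D3(BJ)/def2-SVP in the gas phase for the 4-bromophenyl member, 32.0 kcal/mol, is higher than that for the 2-chlorophenyl member, 30.8 kcal/mol. Concerning the gap, the blind forecast of 1.1 kcal/mol for the gap by which the 4-bromophenyl member would lie below the other, both barriers taken in electronic energy above the reactant at its lowest located minimum at ωB97M-V/def2-TZVP//B3LYP-D3(BJ)/def2-SVP in the gas phase, came out 2.3 kcal/mol too large.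

What, then, are the size and direction of the effect of the swap on C9? The barrier in electronic energy above the reactant at its lowest located minimum at ωB97M-V/def2-TZVP//B3LYP-D3(BJ)/def2-SVP in the gas phase of the 2-chlorophenyl member lies 1.2 kcal/mol below that of the 4-bromophenyl member.

That difference calls for a look at the two transition states, and a sceptic wants the terms defined beforehand. By bond order is meant the Wiberg bond order in the IAO basis, by charge the IAO charge, at B3LYP-D3(BJ)/def2-SVP. Where on the path does each saddle point stand? The transition state is late in both members. And what sits on the two ends of the breaking bond in each member? The two members are about the same in the charge on S3 and the charge on C8, all at the transition state.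

Where does each member finish once the open chain has relaxed? The reaction energy in electronic energy between the separate, relaxed molecules of the two sides at ωB97M-V/def2-TZVP//B3LYP-D3(BJ)/def2-SVP in the gas phase for the 4-bromophenyl member, 21.2 kcal/mol, is lower than that for the 2-chlorophenyl member, 22.3 kcal/mol.

Does the ordering of the barriers lean on the energy method? The barrier in electronic energy above the reactant at its lowest located minimum at B3LYP-D3(BJ)/def2-SVP in the gas phase for the 2-chlorophenyl member, 22.0 kcal/mol, is lower than that for the 4-bromophenyl member, 23.6 kcal/mol.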